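`CC[C:1](/[CH:8]=[N:2]/C(F)F)=[N+:9]=[N-:5]`

Let us look at what stands on the board. C1 carries the ethyl group and the diazo unit, with N9 bonded to C1 and N5 at the terminus of that unit. Next to C1 stands C8, which bears one hydrogen and is double-bonded to N2, and N2 carries the difluoromethyl group. We write the step out: `CC[C:1](/[CH:8]=[N:2]/C(F)F)=[N+:9]=[N-:5]>>CC[c:1]1[cH:8][n:2](C(F)F)[n:5][n:9]1`. As drawn, from left to right, this step is a ring closure of an alpha-diazoimine to a 1,2,3-triazole. The new bond is N2-N5. C8-C1 rises to a double bond, and N2-C8 and C1-N9 drop to single bonds. The product holds a five-membered ring.

Before any numbers, we take up what a forecaster expected from these structures. The forecaster pictured the lone pair of N2 swinging onto N5 in an allowed six-electron closure. The forecaster reasoned that the imine as drawn would need no costly isomerization first. The forecaster argued that the difluoromethyl group would make N2 a poorer nucleophile and would raise the barrier. The forecaster judged that N5 would serve as an excellent internal electrophile, and that the short chain would keep the cost in check. The forecaster concluded that the high-energy diazo unit would give way to an aromatic ring, and that the reaction would run strongly downhill.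

Now we need a convention for the energies. What follows is electronic energy at ωB97M-V/def2-TZVP on geometries from B3LYP-D3(BJ)/def2-SVP in the gas phase, with each barrier counted from the reactant at its lowest located minimum, wherever nothing else is named. For this closure the calculation finds a barrier of 11.4 kcal/mol at ωB97M-V/def2-TZVP//B3LYP-D3(BJ)/def2-SVP in the gas phase, in electronic energy, above the reactant at its lowest located minimum. On the height of the climb, the blind forecast of 13.0 kcal/mol for the barrier in electronic energy above the reactant at its lowest located minimum at ωB97M-V/def2-TZVP//B3LYP-D3(BJ)/def2-SVP in the gas phase proved 1.6 kcal/mol too high, which counts as a hit.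

Let us walk through the kinds of energy for this one saddle point. Zero-point energy is the vibrational energy that a molecule keeps even in the lowest state of each of its modes. With that term we write a barrier of 11.0 kcal/mol at ωB97M-V/def2-TZVP//B3LYP-D3(BJ)/def2-SVP in the gas phase, in electronic energy with zero-point energy, above the reactant at its lowest located minimum. Enthalpy comes next, as a barrier of 10.5 kcal/mol at ωB97M-V/def2-TZVP//B3LYP-D3(BJ)/def2-SVP in the gas phase, in enthalpy, above the reactant at its lowest located minimum. Then we reach a barrier of 11.0 kcal/mol at ωB97M-V/def2-TZVP//B3LYP-D3(BJ)/def2-SVP in the gas phase, in free energy (harmonic, 1 atm), above the reactant at its lowest located minimum. The treatment of low modes enters here, and we write a barrier of 11.3 kcal/mol at ωB97M-V/def2-TZVP//B3LYP-D3(BJ)/def2-SVP in the gas phase, in free energy (low modes after Grimme, 1 atm), above the reactant at its lowest located minimum. The standard state is the last thing we vary. We write a barrier of 11.0 kcal/mol at ωB97M-V/def2-TZVP//B3LYP-D3(BJ)/def2-SVP in the gas phase, in free energy (harmonic, 1 M), above the reactant at its lowest located minimum. Beside it stands a barrier of 11.3 kcal/mol at ωB97M-V/def2-TZVP//B3LYP-D3(BJ)/def2-SVP in the gas phase, in free energy (low modes after Grimme, 1 M), above the reactant at its lowest located minimum.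

Now we keep the geometries and change the level. The barrier in electronic energy above the reactant at its lowest located minimum in the gas phase, always with the saddle point and the minima on both sides as optimised at B3LYP-D3(BJ)/def2-SVP, comes to 11.0 kcal/mol at B3LYP-D3(BJ)/def2-SVP, 10.4 kcal/mol at B3LYP-D3(BJ)/6-31G(d), 13.4 kcal/mol at M06-2X/6-31G(d), 14.9 kcal/mol at M06-2X/def2-TZVP and 11.4 kcal/mol at ωB97M-V/def2-TZVP. We take the shifts one at a time. In electronic energy in the gas phase, the change from B3LYP-D3(BJ)/def2-SVP to B3LYP-D3(BJ)/6-31G(d)//B3LYP-D3(BJ)/def2-SVP moves the barrier, counted from the reactant at its lowest located minimum, by 0.6 kcal/mol: the two values count as about the same. In electronic energy in the gas phase, the change from B3LYP-D3(BJ)/def2-SVP to M06-2X/6-31G(d)//B3LYP-D3(BJ)/def2-SVP raises the barrier, counted from the reactant at its lowest located minimum, by 2.4 kcal/mol. In electronic energy in the gas phase, the change from B3LYP-D3(BJ)/def2-SVP to M06-2X/def2-TZVP//B3LYP-D3(BJ)/def2-SVP raises the barrier, counted from the reactant at its lowest located minimum, by 3.9 kcal/mol.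

Where does the step lead? The path ends at a reaction energy of -21.6 kcal/mol at ωB97M-V/def2-TZVP//B3LYP-D3(BJ)/def2-SVP in the gas phase, in electronic energy, between the minima at the two ends of the path. The geometry's own level gives a reaction energy of -17.3 kcal/mol at B3LYP-D3(BJ)/def2-SVP in the gas phase, in electronic energy, between the minima at the two ends of the path. The separate minima give a reaction energy of -20.6 kcal/mol at ωB97M-V/def2-TZVP//B3LYP-D3(BJ)/def2-SVP in the gas phase, in electronic energy, between the reactant and the product, each at its lowest located minimum. The blind forecast of -32.0 kcal/mol for the reaction energy in electronic energy between the reactant and the product, each at its lowest located minimum at ωB97M-V/def2-TZVP//B3LYP-D3(BJ)/def2-SVP in the gas phase proved 11.4 kcal/mol too low.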